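Let us put the step on the board, `COC(=O)c1ccc([C@H:7]([C:6]#[CH:9])[O:1][CH:2]=[CH2:3])cc1>>COC(=O)c1ccc([CH:7]=[C:6]=[CH:9][CH2:3][CH:2]=[O:1])cc1`, and name what has to happen: C3-C9 forms and O1-C7 breaks. Around those two bonds the rest of the chain rearranges. C2-O1 rises to a double bond, C3-C2 drops to a single bond, and C7-C6 rises to a double bond. C6-C9 is drawn triple on the left and double on the right. We read the left side along the chain: C7 carries the benzene ring with its ester group, the alkyne carbons C6 and C9, and O1, and O1 carries the vinyl unit of C2 and C3. On the right, C7, C6 and C9 form the allene, C3 is a methylene joined to C9, and C2 and O1 form the aldehyde. At the saddle point, the reacting atoms C3, C2, O1, C7, C6 and C9 form a ring of six atoms. As drawn, from left to right, this step is a propargyl Claisen-type [3,3]-sigmatropic rearrangement to an allene.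

We have one set of structures to work from. The saddle point and the minima on both sides are optimised at B3LYP-D3(BJ)/def2-SVP, and every other level on our board is a single point on those structures. How high is the barrier at the level of the geometry? What does a change of level do to that number, in which direction and by how much? And what becomes of the reaction energy? The level is B3LYP-D3(BJ)/def2-SVP in the gas phase and the energies are given in electronic energy, unless something else is named; a barrier is counted from the reactant at its lowest located minimum.

We take the two single points one basis set after the other. Going from B3LYP-D3(BJ)/def2-SVP to M06-2X/6-31G(d)//B3LYP-D3(BJ)/def2-SVP, in electronic energy in the gas phase, raises the barrier, counted from the reactant at its lowest located minimum, by 7.1 kcal/mol. Now we turn to the other single point. Going from B3LYP-D3(BJ)/def2-SVP to M06-2X/6-311+G(d,p)//B3LYP-D3(BJ)/def2-SVP, in electronic energy in the gas phase, raises the barrier, counted from the reactant at its lowest located minimum, by 6.9 kcal/mol.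

Those are the shifts, and now we want the barriers themselves, beginning at the level of the geometry. The saddle point carries a barrier of 23.8 kcal/mol in electronic energy above the reactant at its lowest located minimum at B3LYP-D3(BJ)/def2-SVP in the gas phase. With the first of our single points, the calculation gives a barrier of 30.9 kcal/mol in electronic energy above the reactant at its lowest located minimum at M06-2X/6-31G(d)//B3LYP-D3(BJ)/def2-SVP in the gas phase. The second single point leaves us with a barrier of 30.6 kcal/mol in electronic energy above the reactant at its lowest located minimum at M06-2X/6-311+G(d,p)//B3LYP-D3(BJ)/def2-SVP in the gas phase.

Now we look across the whole step, from the left side of the board to the right, in the same order of levels. For the allene side we write down a -30.5 kcal/mol reaction energy in electronic energy between the separate, relaxed molecules of the two sides at B3LYP-D3(BJ)/def2-SVP in the gas phase. The first single point brings a -26.4 kcal/mol reaction energy in electronic energy between the separate, relaxed molecules of the two sides at M06-2X/6-31G(d)//B3LYP-D3(BJ)/def2-SVP in the gas phase. The second brings a -24.6 kcal/mol reaction energy in electronic energy between the separate, relaxed molecules of the two sides at M06-2X/6-311+G(d,p)//B3LYP-D3(BJ)/def2-SVP in the gas phase.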